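On the board we have an unsaturated primary amide whose side chain carries a secondary alcohol next to a terminal methyl group, and on the other side a diene bearing an amino diol carbon.

`C=C(C[CH:5]([OH:1])[CH3:6])[C:7](N)=[O:2]>>C=C(C[CH:5]=[CH2:6])[C:7](N)([OH:2])[OH:1]`

As drawn, C7-O1 and O2-H6 form, while C6-H6 and C5-O1 break, and the reacting atoms close a ring of six atoms at the transition state.

The Wiberg bond orders (IAO basis, at B3LYP-D3(BJ)/def2-SVP) of the bonds that change, each at the reactant end of the path, at the transition state and at the product end: C7-O1 0.00, 0.41, 0.92; O2-H6 0.00, 0.47, 0.83; C6-H6 0.96, 0.38, 0.02; C5-O1 0.99, 0.46, 0.00; C7-O2 1.64, 1.27, 0.97; C5-C6 1.00, 1.36, 1.95.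

C6-H6 is a carbon-hydrogen bond of the terminal methyl group, and C7-O1 joins the hydroxyl oxygen to the amide carbon; among the bonds that form or break the one furthest along at the transition state is C6-H6, which breaks, at 62% of its change in bond order; the one least far along is C7-O1, which forms, at 45%.

Atom by atom, the IAO charge, at B3LYP-D3(BJ)/def2-SVP, in e at the reactant end of the path, the transition state, the product end: C7 0.43, 0.47, 0.48; O2 -0.48, -0.50, -0.54; H6 0.12, 0.28, 0.34; C6 -0.40, -0.53, -0.31; C5 0.12, 0.07, -0.11; O1 -0.56, -0.61, -0.57.

C6 is the methyl carbon of the alcohol side chain, the carbon that ends as the methylene terminus of the new alkene, and of the three places it is at the transition state that C6 is most negative: by 0.13 e against the reactant end of the path, by 0.22 e against the product end.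

H6 is the hydrogen that leaves that methyl group for the carbonyl oxygen of the amide, and we see that on the way to the transition state H6 has become more positive by 0.16 e: the largest such shift among the named atoms.

Summed without regard to sign, the charge on the named atoms is larger at the transition state than at either end of the path.

Added up over the changing bonds that end at one atom, the Wiberg orders at the reactant end of the path, at the transition state and at the product end come to: C6 (C6-H6 and C5-C6): 1.96, 1.74, 1.97, lowest at the transition state; H6 (O2-H6 and C6-H6): 0.96, 0.85, 0.85, at the transition state neither lowest nor highest by as much as 0.10.

Of every 100 named atoms, in the steps computed for this set as this one was, that have two or more changing bonds and are more negative at the transition state than at either end of the path, the sum of these bonds' orders is lowest at the transition state, by 0.10 or more against both ends, in 95, neither lowest nor highest by that much in 5, and highest in 0; C6 is one of the 95 with the lowest sum at the transition state.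

For this passage of the hydroxyl group and H6 across the ring of six atoms, the calculation gives a barrier of 76.1 kcal/mol in electronic energy above the minimum at the reactant end of the path at ωB97M-V/def2-TZVP//B3LYP-D3(BJ)/def2-SVP in the gas phase.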